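What could the forecaster see, and what could it not? It could see the two structures and the bonds that change, and it could see no energy, no length and no bond order of the calculation. The reaction as drawn is `CO/[CH:3]=[CH:9]/[CH:5]=[CH2:4].CC[C:7]#[C:1]C(=O)OC>>CC[C:7]1=[C:1](C(=O)OC)[C@@H:3](OC)[CH:9]=[CH:5][CH2:4]1`. As drawn, from left to right, this step is a Diels-Alder reaction with an alkyne as the dienophile. Turning an acyl group about its bond to the alkyne carbon can give more than one saddle point, and only one of them is given here, so its barrier is not shown to be the lowest; in a check of twelve reactions of ester and ketone alkynes (b3lyp-d3bj with def2-svp, three starts each, one group turned) two or three were found, the next about as high as the lowest on ten. Here partner A is `[CH2:4]=[CH:5]/[CH:9]=[CH:3]/OC`, which bears C3, C4, C5 and C9, and partner B is `CC[C:7]#[C:1]C(=O)OC`, which bears C1 and C7.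

Some things can be read off the drawing by anyone. C3 and C4 are the two ends of the four-carbon chain of partner A, and the methoxy group stands on C3. In partner B, C1 carries the ester group and C7 carries the ethyl group. Two bonds form, C4-C7 and C3-C1. C5-C9 rises to a double bond, while C4-C5 and C9-C3 drop to a single bond and C7-C1 drops from a triple to a double bond. The product has a six-membered ring.

The forecaster reasoned that the methoxy group would raise the filled frontier orbital of partner A and put its largest coefficient on C4. It reasoned that the ester group would lower the empty frontier orbital of partner B and put its largest coefficient on C7. From this pairing the forecaster expected C4-C7 to be the shorter forming bond and C3-C1 the longer one. It thought that a triple bond would reach its transition state at long separations. It argued that the two groups should bring the barrier down relative to a plain diene and alkyne. It judged that the reaction would be reasonably exothermic with the bonds only partly formed. It concluded that the transition state would be central.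

What has to be known first is how far apart the reacting carbons stand at the saddle point. The optimised structure has C4-C7 at 2.07 Å at the transition state. The forecast of 2.15 Å for C4-C7 proved 0.08 Å too long, which counts as a hit. For the other new bond, the same structure has C3-C1 at 2.55 Å. The forecast of 2.55 Å for C3-C1 proved exactly right, which counts as a hit. What should these lengths be set against? The calculation places beside them C4-C7 at 1.51 Å at the product end of the path and C3-C1 at 1.52 Å.

Lengths alone leave a further question open. By bond order is meant the Wiberg bond order in the IAO basis, by charge the IAO charge, at B3LYP-D3(BJ)/def2-SVP. How far have the bonds come? The saddle point has a bond order of 0.41 for C4-C7 at the transition state and a bond order of 0.17 for C3-C1. Among the bonds already present, the calculation finds a bond order of 1.35 for C5-C9, a bond order of 1.47 for C4-C5 and a bond order of 1.48 for C9-C3. The bond between the two alkyne carbons comes with a bond order of 2.35 for C7-C1. C4-C7 has made 40% of its change in bond order, and C3-C1 has made 17% of its change in bond order. On average the two forming bonds stand at 28% of their change in bond order. The two forming bonds also yield a synchronicity of 0.60 at the transition state. The path has a single stage. On the look of the saddle point: the blind forecast that the transition state would be central does not hold: the saddle point is early.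

For the energies that come now, unless the sentence names something else, read every energy as electronic energy at ωB97M-V/def2-TZVP on geometries from B3LYP-D3(BJ)/def2-SVP in the gas phase and every barrier as measured from the separated molecules. Which pair of frontier orbitals faces the narrower gap? The gap from the HOMO of partner A to the LUMO of partner B at B3LYP-D3(BJ)/def2-SVP, 4.7 eV, is smaller than the gap from the HOMO of partner B to the LUMO of partner A at B3LYP-D3(BJ)/def2-SVP, 6.9 eV. For the step as a whole, the calculation brings a -59.7 kcal/mol reaction energy between the separate, relaxed molecules of the two sides, in electronic energy at ωB97M-V/def2-TZVP//B3LYP-D3(BJ)/def2-SVP in the gas phase. What does it cost to reach the saddle point, and what comes back from the contact between the partners? The 15.5 kcal/mol of electronic energy to distort partner A, the 14.4 kcal/mol of electronic energy to distort partner B and the electronic interaction energy of -19.1 kcal/mol between them add up to the barrier of 10.8 kcal/mol in electronic energy above the separated molecules at B3LYP-D3(BJ)/def2-SVP in the gas phase. How high is the barrier, then, and how much hangs on the method? The barrier in electronic energy above the separated molecules in the gas phase, always with the saddle point and the minima on both sides as optimised at B3LYP-D3(BJ)/def2-SVP, comes to 10.8 kcal/mol at B3LYP-D3(BJ)/def2-SVP, 14.9 kcal/mol at B3LYP-D3(BJ)/def2-TZVP, 15.7 kcal/mol at M06-2X/6-311+G(d,p), 17.7 kcal/mol at ωB97X-D/6-311+G(d,p) and 17.8 kcal/mol at ωB97M-V/def2-TZVP. The blind forecast of 18.0 kcal/mol for the barrier in electronic energy above the separated molecules at ωB97M-V/def2-TZVP//B3LYP-D3(BJ)/def2-SVP in the gas phase proved 0.2 kcal/mol too high, which counts as a hit.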